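On seeing the structures, the forecaster thought of a hydrogen shift with no helper. It reasoned that no second molecule would relay the hydrogen. The hydrogen would therefore have to bridge its old and new partners across a cramped angle, and the forecaster judged that such a bridge should be costly by itself.

The drawn structures set the frame. The reactant `Nc1c[nH]c([NH2:1])[cH:4]1` is a five-membered ring that holds one ring nitrogen and carries two amino groups. H4 sits on the ring carbon C4, and N1 is the nitrogen of the amino group on the neighbouring ring carbon. In the product `NC1=[C:4]=C([NH3+:1])N[CH-]1` the former H4 stands on N1, which now bears a formal positive charge. C4 is drawn with two double bonds inside the ring, and a ring carbon next to the ring nitrogen bears a formal negative charge. Two bonds change. C4-H4 breaks. N1-H4 forms. The reacting atoms make a ring of four atoms at the transition state.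

The forecaster reasoned that the reactant should be a comfortable ground state. It pictured the product as much the poorer species, with a cumulated carbon held in a small ring and with separated charges. The forecaster argued that the amino groups and the ring nitrogen would repair only a small part of this damage. It concluded that the saddle point should lie late on the path. The forecaster expected the poor product to push an already costly shift to a still greater barrier. For the geometry it expected a clearly stretched bond from C4 to the hydrogen, and it expected that the new bond to N1 would already be fairly short.

The geometry of the saddle point comes next. The path starts with C4-H4 at 1.09 Å at the reactant end of the path. At the saddle point the calculation gives N1-H4 at 1.21 Å and C4-H4 at 1.68 Å at the transition state. The path ends with N1-H4 at 1.04 Å at the product end of the path.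

How far each bond has changed is a matter of bond orders; bond orders are Wiberg bond orders in the IAO basis and charges are IAO charges, at B3LYP-D3(BJ)/def2-SVP. The calculation gives an N1-H4 bond order of 0.54 at the transition state and a C4-H4 bond order of 0.34. In terms of progress, N1-H4 has covered 66% of the way to its product bond order, and C4-H4 has covered 69% of the way to its product bond order. As for the sequence, along the path C4-H4 and N1-H4 change together, and along the path the bonds change in one stage.

The charges show where the electrons of the old bond are found. The carbon that gives up the hydrogen starts with a charge of -0.26 e on C4 at the reactant end of the path and has a charge of -0.46 e on C4 at the transition state. The hydrogen in flight starts with a charge of 0.14 e on H4 at the reactant end of the path and carries a charge of 0.27 e on H4 at the transition state. The receiving nitrogen starts with a charge of -0.53 e on N1 at the reactant end of the path and holds a charge of -0.37 e on N1 at the transition state.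

The question of height remains. For the energies, barriers are counted from the minimum at the reactant end of the path; unless something else is named they are given in electronic energy, in the gas phase, at M06-2X/def2-TZVP//B3LYP-D3(BJ)/def2-SVP. The calculation gives an 86.9 kcal/mol barrier in electronic energy above the minimum at the reactant end of the path at M06-2X/def2-TZVP//B3LYP-D3(BJ)/def2-SVP in the gas phase. For the whole step it gives a reaction energy of 79.3 kcal/mol in electronic energy between the minima at the two ends of the path at M06-2X/def2-TZVP//B3LYP-D3(BJ)/def2-SVP in the gas phase. Across the methods, the same saddle point gives a barrier in electronic energy above the minimum at the reactant end of the path in the gas phase of 86.6 kcal/mol at B3LYP-D3(BJ)/def2-SVP, 85.9 kcal/mol at ωB97M-V/def2-TZVP and 86.9 kcal/mol at M06-2X/def2-TZVP.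

The guesses can now be taken one at a time. On the place of the saddle point along the path: the blind forecast that the transition state would be late holds: the saddle point is late. On the new bond to nitrogen: the blind forecast of 1.28 Å for N1-H4 at the transition state came out 0.07 Å too long, which counts as a hit. On the old bond to carbon: the forecast of 1.48 Å for C4-H4 came out 0.20 Å too short. On the height: the blind forecast of 78.0 kcal/mol for the barrier in electronic energy above the minimum at the reactant end of the path at M06-2X/def2-TZVP//B3LYP-D3(BJ)/def2-SVP in the gas phase came out 8.9 kcal/mol too low.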